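The forecaster thought first of the methylene carbon beside the ether oxygen. The structures are these: `[C@H]1(OC(=O)C)[C@@]2([C@@H](C)C(CC[C@H]2[C@]([CH2:3]Oc2cc3oc(ccc3cc2)=O)(C)[C@@H](C1)C)=O)C.[N:7]1(C(c2ccccc2C1=O)=O)[O:6]>>[C@H]1(C[C@H]([C@]2(C)[C@H](C(=O)CC[C@H]2[C@@]1(C)[CH:3]Oc1cc2c(ccc(o2)=O)cc1)C)OC(C)=O)C.O=C1[N:7]([OH:6])C(=O)c2ccccc21`. The forecaster was given the drawings, the changing bonds, the method and the questions, but no number.

Read left to right, the step is a hydrogen atom transfer to the phthalimide N-oxyl radical.

What should the radical at C3 gain from its neighbours? The forecaster reasoned that a lone pair on the ether oxygen would give C3 some stabilisation. It thought that this help should be weakened by that oxygen's donation into the electron-poor coumarin ring. The quaternary ring carbon on the other side was expected to offer no further stabilisation.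

How would the bond made compare with the bond broken? The forecaster judged that the new oxygen-hydrogen bond would be rather weak, because the oxyl radical should be stabilised and the imide should be electron-poor, though the second reason is mistaken, as an electron-poor imide strengthens that bond. It concluded that this bond should be weaker than the activated carbon-hydrogen bond, so the step should be moderately endothermic. The electrophilic oxyl should benefit from polar charge transfer, but the aryl group should reduce that donation.

How high should the barrier be? The forecaster reasoned that loss of zero-point energy in the stretching mode would lower it. It thought that the tightening of soft modes in a near-linear transition state should raise the free energy somewhat. It assumed that no full bimolecular entropy penalty would apply to partners that were associated.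

How far should the bonds to H3 have changed at the saddle point? The forecaster reasoned that an uphill step should have a somewhat late transition state. It expected C3-H3 to be stretched beyond its normal length. It expected H3-O6 to be longer than a finished oxygen-hydrogen bond, with the hydrogen slightly nearer the oxygen.

What height does the calculation give? The scale is gas-phase free energy (low modes treated after Grimme, at 298 K and 1 atm), from the partners' complex. The source of the coordinates and energies is OrbMol v2, a neural network potential. The potential stands in for ωB97M-V/def2-TZVPD. A small network taught on like steps at the potential's target DFT level adjusted the electronic energies and left the geometries unchanged. The step has a barrier of 21.9 kcal/mol; the blind guess of 16.0 kcal/mol for the barrier proved 5.9 kcal/mol too low. Next comes a 13.6 kcal/mol reaction energy from one end of the path to the other, where the products stay together as one complex. Just one starting conformer and arrangement of the partners was followed.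

What happens to the oxygen's bond to nitrogen? This bond shows an N7-O6 separation of 1.25 Å at the reactant end, N7-O6 at 1.33 Å in the transition state and N7-O6 at 1.36 Å in the path's last minimum.

And the bond that breaks? Computed, it shows C3-H3 of length 1.09 Å at the path's reactant end. Beside it stands C3-H3 at 1.32 Å in the transition structure, and the guess of 1.32 Å for C3-H3 was right to the printed digit.

And the bond that forms? The optimised structures give H3-O6 at 0.98 Å at the product end of the path, and for the saddle point H3-O6 at 1.22 Å in the transition state. The forecast of 1.21 Å for H3-O6 ended up 0.01 Å too short. Thermal terms come from the potential without the correction.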